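The forecaster reasoned from `C1C[C@@H]2C[C@H]3CC[C@@H]2[C@@]([OH:8])(C1)C3.Cn1cc[n+:3]([C:6](C)=O)c1.CC(C)C(=O)[O-:4]>>C[C:6](=O)[O:8][C@@]12CCC[C@@H]3C[C@@H](CC[C@@H]31)C2.CC(C)C(=O)[OH:4].Cn1cc[n:3]c1` that the acetyl carbon C6 was very electrophilic because the cationic ring pulled on it. In kind, the step is an acyl transfer from an acyl imidazolium ion to an alcohol, with a carboxylate taking the proton.

What do the drawn structures show? In the substrate O8 sits on a ring carbon that bears no hydrogen, inside a bridged ring system. In the acetyl methylimidazolium C6 carries a methyl group and a carbonyl oxygen and is bonded to N3, which bears the formal positive charge. In the isobutyrate O4 bears the negative charge. In the products O8 is bonded to C6, the former H8 is bonded to O4, and the ring is neutral. O8-C6 forms and H8-O4 forms; C6-N3 breaks and O8-H8 breaks.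

How high should the barrier be? The forecaster pictured the ion pair as bound by strong electrostatic attraction. It expected that attraction to cost some barrier because charge had to be neutralised and the pair reorganised. The forecaster judged that the main penalty came from the oxygen on the tertiary bridged carbon. The cage should hinder the approach of O8 to C6 and should force the partners into a tight arrangement.

What should the transition state look like? The forecaster expected C6-N3 to be stretched noticeably because the leaving group should depart easily. It reasoned that tetrahedral character should keep N3 bound to C6. The forecaster reasoned that the isobutyrate would be a strong base in the gas phase. It expected H8-O4 to be short at the transition state because deprotonation should be what made O8 nucleophilic enough.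

How high is the barrier in the calculation? Geometries and energies are those of OrbMol v2 (a neural network potential). The potential mimics ωB97M-V with def2-TZVPD. Every electronic energy includes a correction from a small network taught on like steps at the potential's target DFT level. The scale is gas-phase electronic energy, from the starting minimum; in that minimum the molecules lie together as one complex. For this step the calculation arrives at a barrier of 8.0 kcal/mol. The blind forecast of 13.0 kcal/mol for the barrier proved 5.0 kcal/mol too high. The energy balance of the whole step is an energy change of -23.5 kcal/mol between the path's two minima, with the products together as one complex. The start is one located arrangement of the partners, in one conformer, which need not be the lowest.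

What do the two bonds at C6 look like? The bond orders are of Wiberg's kind, by GFN2-xTB. Carbon C6 carries a bond order of 0.47 for O8-C6 in the transition state beside a bond order of 0.78 for C6-N3. The new bond measures an O8-C6 distance of 1.79 Å at the transition state and an O8-C6 distance of 1.35 Å at the end of the path. For the bond to the ring the optimised structures show C6-N3 at 1.46 Å at the start of the path and a C6-N3 distance of 1.54 Å at the saddle point. The guess of 1.70 Å for C6-N3 proved 0.16 Å too long.

Where does the proton stand? The two oxygens share H8 with a bond order of 0.45 for O8-H8 beside a bond order of 0.37 for H8-O4. The bond that H8 gives up shows an O8-H8 length of 1.00 Å in the path's first minimum and an O8-H8 distance of 1.17 Å at the saddle point. Between H8 and O4 the structures show H8-O4 measuring 0.98 Å at the product end and an H8-O4 distance of 1.25 Å at the saddle point. The forecast of 1.12 Å for H8-O4 proved 0.13 Å too short. Zero-point energy is missing from the electronic energies, and a hydrogen moves in this step. The path ends with the imidazole off the carbon, and a shallow adduct in between cannot be ruled out at the reference level.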